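I have two molecules and two ways to join them. Path 2 is drawn as `Br[C:5]#[N+:1][O-:8].C/[CH:4]=[CH:9]\c1ccccc1Cl>>C[C@H:4]1[O:8][N:1]=[C:5](Br)[C@H:9]1c1ccccc1Cl`. Path 1 is drawn as `Br[C:5]#[N+:1][O-:8].C/[CH:4]=[CH:9]\c1ccccc1Cl>>C[C@H:4]1[C:5](Br)=[N:1][O:8][C@H:9]1c1ccccc1Cl`. The starting structures are the same on both, `Br[C:5]#[N+:1][O-:8]` and `C/[CH:4]=[CH:9]\c1ccccc1Cl`. What differs is the pairing of the ends.

Let me read the bromine-bearing molecule. C5 carries the bromine, and N1 sits between C5 and O8. O8 carries the formal negative charge and N1 the formal positive one. The two ends of this three-atom chain are C5 and O8.

Now the other molecule. C4 carries the methyl group, C9 carries the chlorophenyl ring, and a double bond joins C4 and C9. The methyl group and the ring stand cis across that bond as drawn. The chlorine sits on the ring carbon next to the one bonded to C9.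

Each end of the chain has to meet an end of the double bond, and there are two ways to pair them. On path 2, C5-C9 forms and O8-C4 forms. The oxygen lands on the methyl-bearing carbon, and the product is `C[C@H:4]1[O:8][N:1]=[C:5](Br)[C@H:9]1c1ccccc1Cl`. On path 1, C5-C4 forms and O8-C9 forms. The oxygen lands on the ring-bearing carbon, and the product is `C[C@H]1C(Br)=NO[C@H]1c1ccccc1Cl`.

I check the drawings. Two bonds form on each path, and none is drawn as breaking. Each product holds a ring of five atoms. N1 stays between O8 and C5 in each, and a double bond now joins N1 to C5. The bromine stays on C5. What changes is which neighbour each alkene carbon gets.

I want a yardstick for bond change. By bond order is meant the Wiberg bond order in the IAO basis, at B3LYP-D3(BJ)/def2-SVP. On the drawing, C9-C4 drops to a single bond on both paths.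

The open questions are plain. How far apart do the reacting atoms stand at each saddle point? How far have the forming bonds travelled there? How high is each barrier? Do the two products differ in energy?

I take path 2. At its transition state the reacting atoms form a ring of five atoms, with C5 reaching for C9 and O8 reaching for C4. The optimised structure has 2.26 Å for C5-C9 and 2.38 Å for O8-C4 at the transition state of path 2. As for progress, on average the two forming bonds stand at 24% of their change in bond order.

Now path 1, the other pairing. At its transition state the reacting atoms again form a ring of five atoms, this time with C5 reaching for C4 and O8 reaching for C9. Its optimised structure shows 2.27 Å for C5-C4 and 2.47 Å for O8-C9 at the transition state of path 1. Here, on average the two forming bonds stand at 22% of their change in bond order.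

Both geometries are in hand, so I turn to energy. Unless the sentence names something else, read every energy as electronic energy at ωB97M-V/def2-TZVP on geometries from B3LYP-D3(BJ)/def2-SVP in the gas phase and every barrier as measured from the separated molecules. Now I put the two paths on one scale. Going from path 2 to path 1 raises the barrier in electronic energy above the separated molecules at ωB97M-V/def2-TZVP//B3LYP-D3(BJ)/def2-SVP in the gas phase by 1.8 kcal/mol, from 9.8 kcal/mol to 11.6 kcal/mol. With both figures standing, I commit to the verdict. Path 2 is favoured over path 1, of the paths computed.

Next I ask what separates the two transition states. How do the paths compare in the distance their forming bonds have travelled? The mean share of their change in bond order that the two forming bonds have made at the transition state of path 2, 24%, and that at the transition state of path 1, 22%, are about the same. I leave that where it stands. How evenly do the two forming bonds move on each path? The synchronicity at the transition state of path 1, 0.82, is smaller than that at the transition state of path 2, 0.91. Where do the saddle points stand along their paths? The transition state is early in both paths.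

The products come next. How do they compare in energy, each measured against the starting molecules? The reaction energy in electronic energy between the separate, relaxed molecules of the two sides at ωB97M-V/def2-TZVP//B3LYP-D3(BJ)/def2-SVP in the gas phase on path 2, -59.8 kcal/mol, and that on path 1, -59.2 kcal/mol, are about the same. One more comparison remains. The barrier in electronic energy above the separated molecules at B3LYP-D3(BJ)/def2-SVP in the gas phase on path 1, 5.9 kcal/mol, is higher than that on path 2, 4.8 kcal/mol.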